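`C=C[N:5]=[N+:9]=[N-:6].CCOC(=O)[CH:2]=[C:8](C)C`

N5-C2 and N6-C8 are the two bonds I have to make in `C=C[N:5]=[N+:9]=[N-:6].CCOC(=O)[CH:2]=[C:8](C)C>>C=C[N:5]1[N:9]=[N:6][C:8](C)(C)[C@H:2]1C(=O)OCC`. In the same step, N5-N9 and C2-C8 each drop to a single bond. N5 carries the vinyl group, C2 carries the ester group, and C8 carries two methyl groups. The new ring holds N5, N9, N6, C8 and C2, five atoms in all.

The step drawn here, read from left to right, is a 1,3-dipolar cycloaddition of an azide to an alkene.

Before I plan anything around this step, I want one number for its barrier, and one saddle point can be quoted in several ways. How high is the climb? Does the figure move when vibrations and heat terms go in? And where does the count start, with the two molecules apart or with the two already sitting together?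

The level is ωB97M-V/def2-TZVP//B3LYP-D3(BJ)/def2-SVP in the gas phase, the energies are given in electronic energy and a barrier is counted from the separated molecules, unless something else is named. On that basis, the step faces a 21.7 kcal/mol barrier at ωB97M-V/def2-TZVP//B3LYP-D3(BJ)/def2-SVP in the gas phase, in electronic energy, above the separated molecules.

That is the bare figure, and the corrections go on one at a time. Zero-point energy is the vibrational energy that every molecule keeps even at absolute zero. With it included, the step faces a 22.7 kcal/mol barrier at ωB97M-V/def2-TZVP//B3LYP-D3(BJ)/def2-SVP in the gas phase, in electronic energy with zero-point energy, above the separated molecules. Enthalpy comes next, and the step shows a 22.1 kcal/mol barrier at ωB97M-V/def2-TZVP//B3LYP-D3(BJ)/def2-SVP in the gas phase, in enthalpy, above the separated molecules. Free energy is the next stop, and the calculation gives a 35.7 kcal/mol barrier at ωB97M-V/def2-TZVP//B3LYP-D3(BJ)/def2-SVP in the gas phase, in free energy (harmonic, 1 atm), above the separated molecules. With the low modes handled in the other way, the step carries a 36.5 kcal/mol barrier at ωB97M-V/def2-TZVP//B3LYP-D3(BJ)/def2-SVP in the gas phase, in free energy (low modes after Grimme, 1 atm), above the separated molecules. The last switch is the standard state. The harmonic treatment then gives a 33.8 kcal/mol barrier at ωB97M-V/def2-TZVP//B3LYP-D3(BJ)/def2-SVP in the gas phase, in free energy (harmonic, 1 M), above the separated molecules, and the Grimme treatment gives a 34.6 kcal/mol barrier at ωB97M-V/def2-TZVP//B3LYP-D3(BJ)/def2-SVP in the gas phase, in free energy (low modes after Grimme, 1 M), above the separated molecules.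

All of those figures start from the two molecules apart. The other starting point is the complex that the two partners form. Counted from there, the step faces a 26.8 kcal/mol barrier at ωB97M-V/def2-TZVP//B3LYP-D3(BJ)/def2-SVP in the gas phase, in electronic energy, above the complex of the two partners. Enthalpy from that same start gives a 26.0 kcal/mol barrier at ωB97M-V/def2-TZVP//B3LYP-D3(BJ)/def2-SVP in the gas phase, in enthalpy, above the complex of the two partners. For free energy, the same start gives a 29.5 kcal/mol barrier at ωB97M-V/def2-TZVP//B3LYP-D3(BJ)/def2-SVP in the gas phase, in free energy (harmonic, 1 atm), above the complex of the two partners. The Grimme treatment of the low modes gives a 28.7 kcal/mol barrier at ωB97M-V/def2-TZVP//B3LYP-D3(BJ)/def2-SVP in the gas phase, in free energy (low modes after Grimme, 1 atm), above the complex of the two partners.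

Now to where the step leads, with the ring closed. The step shows a -17.1 kcal/mol reaction energy at B3LYP-D3(BJ)/def2-SVP in the gas phase, in electronic energy, between the minima at the two ends of the path. The step also shows a -23.5 kcal/mol reaction energy at ωB97M-V/def2-TZVP//B3LYP-D3(BJ)/def2-SVP in the gas phase, in electronic energy, between the minima at the two ends of the path.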